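The ring of atoms in which the bonds change has six members at the saddle point of `C[Si](C)(C)O[C:8](=[CH2:4])[CH2:7][S:3][C:9]#[N:1]>>C[Si](C)(C)O[C:8]([CH2:4][N:1]=[C:9]=[S:3])=[CH2:7]`: going round, they are N1, C9, S3, C7, C8 and C4.

The step drawn here, read from left to right, is a [3,3]-sigmatropic rearrangement of an allylic cyanate or thiocyanate to an isocyanate or isothiocyanate.

What is the reactant? It is an allylic thiocyanate. Its allyl unit runs from the methylene end C4, through C8, to the methylene carbon C7. C4 and C8 share a double bond, and C7 holds S3. S3 carries the cyano group, whose carbon is C9 and whose nitrogen is N1. As drawn, N1 is bonded to C9 alone, by a triple bond.

What is the product? It is an allylic isothiocyanate, an isomer of the reactant with the same atoms in a new connection. C4 now holds N1, and N1, C9 and S3 form an unbranched chain with two double bonds. S3 is bonded to C9 alone. C7 has become the methylene end of a new carbon-carbon double bond to C8.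

Which bonds form and which break? One bond forms, N1-C4, and one breaks, S3-C7. Four further bonds of the ring change as the structures are drawn. C9-S3 rises to a double bond, C7-C8 rises to a double bond, C8-C4 drops to a single bond, and N1-C9 drops from a triple to a double bond.

What does the step bear at the reacting atoms? C4 and C7 each carry two hydrogens and no other group, on both sides of the arrow. C8 carries a trimethylsilyloxy group: its oxygen sits directly on C8, and the silicon behind that oxygen holds three methyl groups. This is the one substituent on the reacting atoms. N1, C9 and S3 carry nothing beyond one another and their partners in the allyl unit.

What stays in place? C8 keeps its oxygen and its bonds to both C4 and C7, and C9 keeps its bonds to both N1 and S3. Neither structure has a formal charge. The thiocyanate unit is held through sulfur at C7 on the left and through nitrogen at C4 on the right.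

Counted from the minimum at the reactant end of the path, the energies are electronic, at B3LYP-D3(BJ)/def2-SVP in the gas phase; how far a bond has come is measured by the share made of its change in Wiberg bond order from end to end of the path. The step has a barrier of 19.6 kcal/mol and a reaction energy of -13.7 kcal/mol. At the saddle point N1-C4 measures 2.15 Å (bond order 0.31) and S3-C7 measures 2.62 Å (bond order 0.31).

At the saddle point the two forming and breaking bonds have come 49% of their way on the mean; its class, 162 steps computed alike, has a median of 38%, with eight of ten from 34% to 41%: this step lies over the upper end of that span. These steps split at their median reaction energy, -29.8 kcal/mol: the more downhill half has its saddle points at a median of 36%, the other half at 40%: in this class the bonds have come less far at the saddle points of the more downhill steps; this step is of the less downhill half. Beside two other classes computed alike, from the most downhill on, each with its median reaction energy and the median of how far the bonds have come at its saddle points: a retro-Diels-Alder loss of dinitrogen from a 3,6-dihydropyridazine to a diene, 274 steps: -31.5 kcal/mol, 38%; this step's class, 162 steps: -29.8 kcal/mol, 38%; a Cope rearrangement, 509 steps: -2.0 kcal/mol, 49%. A next step of this step's class has 4 points to allow for around the class's median: eight of ten or more of its steps keep within that; less far the more downhill that next step is. On the same geometries the more reliable ωB97M-V/def2-TZVP gives this step a barrier of 29.3 kcal/mol and a reaction energy of -5.2 kcal/mol. At ωB97M-V/def2-TZVP the median reaction energy for this step's class would be about -24 kcal/mol in place of -29.8 kcal/mol.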